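`Clc1ccc([C:9]2=[C:8](Cl)[C:7](=[O:5])[C:4](=[O:1])[O:3]2)cc1`

Two bonds have to be broken, O3-C4 and C4-C7, and no bond has to be made between atoms that are apart in the reactant: `Clc1ccc([C:9]2=[C:8](Cl)[C:7](=[O:5])[C:4](=[O:1])[O:3]2)cc1>>[O+:1]#[C-:4].Clc1ccc([C:9](=[O:3])[C:8](Cl)=[C:7]=[O:5])cc1`. As drawn, from left to right, this step is a loss of carbon monoxide from a furan-2,3-dione to an alpha-oxoketene.

The reactant `[O:1]=[C:4]1[O:3][C:9](c2ccc(Cl)cc2)=[C:8](Cl)[C:7]1=[O:5]` is a ring of five atoms: O3, C4, C7, C8 and C9, in that sequence, closing from C9 back to O3. C4 carries O1 as a carbonyl oxygen and is bonded to the ring oxygen O3 and to C7, so C4 is the carbon of a cyclic ester group. C7 carries O5 as a ketone oxygen, which places carbonyl groups on the neighbouring ring atoms C4 and C7. C8 and C9 share the ring's one carbon-carbon double bond. C8 bears a chlorine atom, and C9 bears a para-chlorophenyl group as well as O3.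

With O3-C4 and C4-C7 broken, C4 leaves the ring with O1 as carbon monoxide, `[C-:4]#[O+:1]`, and the C4-O1 bond rises to a triple bond. The remaining four ring atoms are left as an open chain, `[O:5]=[C:7]=[C:8](Cl)[C:9](=[O:3])c1ccc(Cl)cc1`, which is new in three places: the O3-C9 bond rises to a double bond, giving C9 a ketone oxygen; the C8-C9 bond drops to a single bond; and the C7-C8 bond rises to a double bond, so C8, C7 and O5 are the ketene unit. The C7-O5 bond is drawn double on both sides. C8 keeps its chlorine and C9 its para-chlorophenyl group.

Barriers from the reactant at its lowest located minimum, in electronic energy, in the gas phase, on geometries optimised at B3LYP-D3(BJ)/def2-SVP. This step's barrier reads 35.3 kcal/mol at B3LYP-D3(BJ)/def2-SVP and 31.6 kcal/mol at B3LYP-D3(BJ)/def2-TZVP, a move by -3.7 kcal/mol. Among the 219 steps of its class computed alike the median move is -3.4 kcal/mol; between -4.3 kcal/mol and -2.9 kcal/mol lie eight of ten: this step lies inside that span. For a next step of this class computed alike: add the class's median to the barrier at B3LYP-D3(BJ)/def2-SVP and allow for 0.9 kcal/mol: so near the sum came to the barrier at B3LYP-D3(BJ)/def2-TZVP in eight of ten or more of these steps. Tried on this step: 31.9 kcal/mol expected, 31.6 kcal/mol found at B3LYP-D3(BJ)/def2-TZVP: off by 0.3 kcal/mol, inside the allowance.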